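`CC(=O)N(C)[CH2:4][C:1](=O)[CH:6]=[N+:5]=[N-:3]`

The carbonyl carbon C1 stands between two reacting neighbours in `CC(=O)N(C)[CH2:4][C:1](=O)[CH:6]=[N+:5]=[N-:3]>>CC(=O)N(C)[CH2:4][CH:6]=[C:1]=O.[N:5]#[N:3]`: the diazo carbon C6 on one side and the methylene carbon C4 on the other. As drawn, from left to right, this step is a Wolff rearrangement. The reactant is an acyclic diazo ketone. C1 bears the ketone oxygen, which stays on C1 on both sides of the arrow. C6 bears one hydrogen and the diazo unit, in which N5 is drawn with a formal positive charge and the terminal N3 with a formal negative charge. C4 bears two hydrogens and the nitrogen of a tertiary amide, and that nitrogen also carries a methyl group and an acetyl group. This amide portion is drawn alike in reactant and product, and none of its bonds stands among those that change. At the diazo end, C6-N5 breaks, and N5-N3 becomes the triple bond of dinitrogen, which leaves as the second product with both formal charges gone. At the ketone end, C4-C1 breaks and the new bond C4-C6 forms: the methylene carbon has moved from C1 to the neighbouring C6, with its amide nitrogen still attached. C1-C6 rises to a double bond. The organic product is a ketene, whose carbon chain now runs from C4 through C6 to C1; C6 bears one hydrogen, and C1 is double-bonded to both C6 and its oxygen. Electronic energies in the gas phase, barriers from the reactant at its lowest located minimum; both levels on geometries from B3LYP-D3(BJ)/def2-SVP. At B3LYP-D3(BJ)/def2-SVP this step's barrier is 44.8 kcal/mol, at ωB97M-V/def2-TZVP 37.9 kcal/mol: a move by -6.9 kcal/mol. Of its class 101 steps are computed alike: for them that move has a median of -10.2 kcal/mol, and eight of ten lie between -11.1 kcal/mol and -8.2 kcal/mol: this step lies over the upper end of that span. What to allow for on a next step of this class computed alike: 2.0 kcal/mol around the barrier at B3LYP-D3(BJ)/def2-SVP with the class's median added, as in eight of ten or more of these steps. For this step the sum did not come within the allowance: 34.6 kcal/mol, 3.3 kcal/mol from its barrier at ωB97M-V/def2-TZVP; without the median added the miss is 6.9 kcal/mol; this step is one of the 101 steps counted.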